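`C/[CH:3]=[S+:5]/[O-:1].COC(=O)C[C:6]#[CH:7]`

Student: What does replacing the methyl group on C3 by a cyanomethyl group do to this ring closure?

Tutor: That group is the single change between the two structures, and nothing else differs. The cyanomethyl group is the methyl group with a cyano group in place of one hydrogen. Here is the methyl member, `C/[CH:3]=[S+:5]/[O-:1].COC(=O)C[C:6]#[CH:7]>>COC(=O)C[C:6]1=[CH:7][C@@H:3](C)[S:5][O:1]1`, and here is the cyanomethyl member, `N#CC/[CH:3]=[S+:5]/[O-:1].COC(=O)C[C:6]#[CH:7]>>COC(=O)C[C:6]1=[CH:7][C@@H:3](CC#N)[S:5][O:1]1`. Read them atom by atom. In the first molecule on the left, C3 is doubly bonded to S5, which carries a positive charge, and S5 holds O1, which carries a negative charge. In the other molecule, C6 and C7 share a triple bond. On the right, C3-C7 forms and O1-C6 forms, both in the same step, and a ring of five atoms closes: C3, S5, O1, C6, C7. C3-S5 drops to a single bond, and C6 and C7 keep a double bond between them. The varied group is bonded directly to C3, an atom that gains a bond.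

That leaves three questions open. How high is the barrier in each member? How far has each new bond come at the transition state? Where does the step end?

Start with the barrier. What follows is electronic energy at ωB97M-V/def2-TZVP on geometries from B3LYP-D3(BJ)/def2-SVP in the gas phase, with each barrier counted from the separated molecules, wherever nothing else is named. In the calculation, from the methyl member to the cyanomethyl member the barrier in electronic energy above the separated molecules at ωB97M-V/def2-TZVP//B3LYP-D3(BJ)/def2-SVP in the gas phase goes down by 1.7 kcal/mol, from 19.0 kcal/mol to 17.3 kcal/mol.

Now look at the transition state of each member. The varied group stands on C3. The bond to ask about is C3-C7, and then O1-C6. How long is each, and what share of its change in bond order has it made? For that second question, by bond order is meant the Wiberg bond order in the IAO basis, at B3LYP-D3(BJ)/def2-SVP. With the two optimised structures side by side, the two members are about the same in the C3-C7 distance, the O1-C6 distance, the share of its change in bond order that C3-C7 has made and the share of its change in bond order that O1-C6 has made, all at the transition state. As for position, the transition state is early in both members.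

Then comes the end of the step, where each product holds its new ring. For the two sides of the reaction, the reaction energy in electronic energy between the separate, relaxed molecules of the two sides at ωB97M-V/def2-TZVP//B3LYP-D3(BJ)/def2-SVP in the gas phase for the cyanomethyl member, -58.9 kcal/mol, is lower than that for the methyl member, -54.6 kcal/mol.

The method used for the geometries gives its own barriers as well. There, the barrier in electronic energy above the separated molecules at B3LYP-D3(BJ)/def2-SVP in the gas phase for the methyl member, 8.5 kcal/mol, is higher than that for the cyanomethyl member, 6.7 kcal/mol.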